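Which bonds have to be made and broken in `C[C:9](C)=[C:8](/[C:7](N)=C/O)[NH2:4]>>C[C:9](C)([C-:8]=[NH2+:4])/[C:7](N)=C/O`, and how high is the barrier of this step?

C7-C9 has to be made and C8-C7 has to be broken. In this step a carbon-carbon bond forms, a carbon-carbon bond breaks, a carbon-nitrogen single bond becomes a double bond and a carbon-carbon double bond becomes a single bond; the steps of its class, steps that start from one molecule, taken from a public data set and computed anew, all share this pattern of bonds between the same elements. Of a structure only the changing bonds, and which of them have an atom in common, decide on membership; 10 non-hydrogen atoms is the largest member's size.

Take the drawing atom by atom. The reactant is one neutral open-chain molecule with a chain of four carbons and two double bonds. C9 bears two methyl groups, and its double bond runs to C8. C8 bears an amino group, whose nitrogen is N4, and a single bond to C7. C7 bears a second amino group and a double bond to an unlabelled carbon, and that carbon carries a hydroxyl group. In the same step, C8-C9 drops to a single bond and C8-N4 rises to a double bond. At the saddle point C7, C8 and C9 form a three-membered ring, and N4 lies outside it. The product is new at three atoms. C9 now bears four carbons: its two methyl groups, C8 and C7. C8 has two neighbours, C9 and N4, and a formal negative charge. N4, with its two hydrogens, has a formal positive charge.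

The two barriers are taken from the minimum at the reactant end of the path; one level serves throughout, B3LYP-D3(BJ)/def2-SVP in the gas phase, for geometries and harmonic frequencies too; in this class one molecule passes through the saddle point. The zero-point energy is the vibrational energy left at absolute zero; the saddle point's share less the starting point's is added to the electronic barrier. In electronic energy the barrier is 69.8 kcal/mol, with zero-point energy 68.0 kcal/mol: this step's correction comes to -1.8 kcal/mol. Four in five of 110 counted steps of the class show a correction from -2.6 kcal/mol to -1.6 kcal/mol, median -2.0 kcal/mol; this step's correction lies inside that range. For a further step of the class: its electronic barrier less 2.0 kcal/mol, margin 0.6 kcal/mol: enough in at least four of five counted steps. On this step the rule predicts 67.8 kcal/mol, the calculation finds 68.0 kcal/mol, 0.2 kcal/mol away, inside the margin.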